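All four paths start from the same two molecules, the diene `Br[C:8]([CH:6]=[CH2:9])=[CH2:2]` and the aldehyde `Fc1cc(F)cc(C[CH:3]=[O:5])c1`. I read the diene. C8 carries the bromine. C2 is the methylene end on C8, and C9 is the methylene end on C6. Now the aldehyde. C3 is the carbonyl carbon, O5 is its oxygen, and a methylene joins C3 to the difluorophenyl ring. Every path closes a six-membered ring that holds one oxygen. In every path C3-O5 drops to a single bond, C2-C8 and C6-C9 drop to single bonds, and C8-C6 rises to a double bond. The bromine stays on C8.

Now the fork. Two bonds form, and the ends can pair up in two ways. The meta way runs `Br[C:8]([CH:6]=[CH2:9])=[CH2:2].Fc1cc(F)cc(C[CH:3]=[O:5])c1>>Fc1cc(F)cc(C[C@@H:3]2[CH2:2][C:8](Br)=[CH:6][CH2:9][O:5]2)c1`. There C2-C3 and C9-O5 form. The para way runs `Br[C:8]([CH:6]=[CH2:9])=[CH2:2].Fc1cc(F)cc(C[CH:3]=[O:5])c1>>Fc1cc(F)cc(C[C@H:3]2[CH2:9][CH:6]=[C:8](Br)[CH2:2][O:5]2)c1`. There C9-C3 and C2-O5 form. Each way then splits by name into endo and exo. The meta pair ends in `Fc1cc(F)cc(C[C@@H:3]2[CH2:2][C:8](Br)=[CH:6][CH2:9][O:5]2)c1` for endo and `Fc1cc(F)cc(C[C@H:3]2[CH2:2][C:8](Br)=[CH:6][CH2:9][O:5]2)c1` for exo. The para pair ends in `Fc1cc(F)cc(C[C@H:3]2[CH2:9][CH:6]=[C:8](Br)[CH2:2][O:5]2)c1` for endo and `Fc1cc(F)cc(C[C@@H:3]2[CH2:9][CH:6]=[C:8](Br)[CH2:2][O:5]2)c1` for exo. Within each pair the drawn products are mirror images, and the new bonds are the same. The hand drawn at C3 is arbitrary, as each path gives both enantiomers.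

I have three questions. How far have the new bonds come at each transition state? How high is each barrier? Do the two meta paths part from each other?

I need a yardstick for the bonds: by bond order is meant the Wiberg bond order in the IAO basis, at B3LYP-D3(BJ)/def2-SVP. I take endo meta now. C2-C3 has covered 48% of the way to its product bond order at the transition state of the endo meta path, and C9-O5 has covered 35% of the way to its product bond order. I also record a synchronicity of 0.84 at the transition state of the endo meta path.

Time for the energy. Unless the sentence names something else, read every energy as electronic energy at ωB97M-V/def2-TZVP on geometries from B3LYP-D3(BJ)/def2-SVP in the gas phase and every barrier as measured from the separated molecules. The endo meta path has a barrier of 23.3 kcal/mol in electronic energy above the separated molecules at ωB97M-V/def2-TZVP//B3LYP-D3(BJ)/def2-SVP in the gas phase on the endo meta path.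

Same new bonds, other name. C2-C3 has covered 48% of the way to its product bond order at the transition state of the exo meta path, and C9-O5 has covered 34% of the way to its product bond order. Here I record a synchronicity of 0.82 at the transition state of the exo meta path. The exo meta path has a barrier of 23.0 kcal/mol in electronic energy above the separated molecules at ωB97M-V/def2-TZVP//B3LYP-D3(BJ)/def2-SVP in the gas phase on the exo meta path.

On to the para pair, with C2 and C9 trading partners. C9-C3 has covered 46% of the way to its product bond order at the transition state of the endo para path, and C2-O5 has covered 36% of the way to its product bond order. I write down a synchronicity of 0.88 at the transition state of the endo para path. The endo para path comes to a barrier of 24.1 kcal/mol in electronic energy above the separated molecules at ωB97M-V/def2-TZVP//B3LYP-D3(BJ)/def2-SVP in the gas phase on the endo para path.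

One path remains. C9-C3 has covered 46% of the way to its product bond order at the transition state of the exo para path, and C2-O5 has covered 37% of the way to its product bond order. I write down a synchronicity of 0.89 at the transition state of the exo para path. The exo para path shows a barrier of 25.4 kcal/mol in electronic energy above the separated molecules at ωB97M-V/def2-TZVP//B3LYP-D3(BJ)/def2-SVP in the gas phase on the exo para path.

Do the two meta paths part? The barrier in electronic energy above the separated molecules at ωB97M-V/def2-TZVP//B3LYP-D3(BJ)/def2-SVP in the gas phase of the exo meta path and that of the endo meta path lie 0.3 kcal/mol apart, which counts as about the same. For this pair the calculation is plain: the exo meta path and the endo meta path lie too close to name a winner.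

I set meta beside para now. The barrier in electronic energy above the separated molecules at ωB97M-V/def2-TZVP//B3LYP-D3(BJ)/def2-SVP in the gas phase on the endo para path, 24.1 kcal/mol, is higher than that on the exo meta path, 23.0 kcal/mol. Taking the other two names, the barrier in electronic energy above the separated molecules at ωB97M-V/def2-TZVP//B3LYP-D3(BJ)/def2-SVP in the gas phase on the endo meta path, 23.3 kcal/mol, is lower than that on the exo para path, 25.4 kcal/mol. Inside the para pair, the barrier in electronic energy above the separated molecules at ωB97M-V/def2-TZVP//B3LYP-D3(BJ)/def2-SVP in the gas phase on the exo para path, 25.4 kcal/mol, is higher than that on the endo para path, 24.1 kcal/mol. The four paths span a range of 2.4 kcal/mol between the lowest and the highest value of the barrier in electronic energy above the separated molecules at ωB97M-V/def2-TZVP//B3LYP-D3(BJ)/def2-SVP in the gas phase in the series.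

Where does each transition state stand on its path? In the calculation, the transition state is central in all four paths.

I turn to the products. In rising order of the reaction energy in electronic energy between the separate, relaxed molecules of the two sides at ωB97M-V/def2-TZVP//B3LYP-D3(BJ)/def2-SVP in the gas phase: the endo meta path, -30.7 kcal/mol, and the exo meta path, -30.5 kcal/mol, and the endo para path, -30.4 kcal/mol, and the exo para path, -30.2 kcal/mol, about the same. Within each pair, the gap in reaction energy between endo and exo can only come from the conformers computed.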